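`CO[C:3](=[CH2:5])[N-:1][N+:4]#[C:7]c1cccnc1`

A: Start with the left side. C3 carries a methoxy group and is double-bonded to the terminal methylene carbon C5. C3 is also bonded to N1, which bears the negative charge. N1 is bonded to N4, which bears the positive charge, and N4 is triply bonded to C7, which carries a pyridine ring. Here is the whole change: `CO[C:3](=[CH2:5])[N-:1][N+:4]#[C:7]c1cccnc1>>CO[C:3]1=[N:1][N:4]=[C:7](c2cccnc2)[CH2:5]1`.

B: So the two ends of the chain, C5 and C7, meet?

A: Yes, C7-C5 forms. The product holds a five-membered ring as well as its pyridine ring. As drawn, N1-C3 rises to a double bond, C3-C5 drops to a single bond, and C7-N4 goes from triple to double. The formal charges on N1 and N4 are gone in the product.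

B: What do we call this step?

A: The step drawn here, read from left to right, is a 1,5-electrocyclisation of an N-vinyl nitrile imine.

B: Then what is open? How high is the saddle point on the way to that ring? Is that height one number or several, and which of them is meant when someone says "the barrier"?

A: What follows is electronic energy at ωB97M-V/def2-TZVP on geometries from B3LYP-D3(BJ)/def2-SVP in the gas phase, with each barrier counted from the reactant at its lowest located minimum, wherever nothing else is named. On that footing the ring closure has a barrier of 11.9 kcal/mol at ωB97M-V/def2-TZVP//B3LYP-D3(BJ)/def2-SVP in the gas phase, in electronic energy, above the reactant at its lowest located minimum.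

B: What becomes of that figure once zero-point energy enters?

A: The same saddle point then carries a barrier of 11.4 kcal/mol at ωB97M-V/def2-TZVP//B3LYP-D3(BJ)/def2-SVP in the gas phase, in electronic energy with zero-point energy, above the reactant at its lowest located minimum.

B: And as enthalpy?

A: Here the step shows a barrier of 10.7 kcal/mol at ωB97M-V/def2-TZVP//B3LYP-D3(BJ)/def2-SVP in the gas phase, in enthalpy, above the reactant at its lowest located minimum.

B: What is the free energy of activation, strictly?

A: The free energy of activation is the free-energy difference between the transition state and the reactant, the quantity that enters the rate constant. For the ring closure the calculation finds a barrier of 12.7 kcal/mol at ωB97M-V/def2-TZVP//B3LYP-D3(BJ)/def2-SVP in the gas phase, in free energy (harmonic, 1 atm), above the reactant at its lowest located minimum.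

B: Does the standard state matter?

A: Changing it gives a barrier of 12.7 kcal/mol at ωB97M-V/def2-TZVP//B3LYP-D3(BJ)/def2-SVP in the gas phase, in free energy (harmonic, 1 M), above the reactant at its lowest located minimum.

B: And the low modes?

A: Handled after Grimme, they leave the step with a barrier of 12.2 kcal/mol at ωB97M-V/def2-TZVP//B3LYP-D3(BJ)/def2-SVP in the gas phase, in free energy (low modes after Grimme, 1 atm), above the reactant at its lowest located minimum. With both choices applied, the step has a barrier of 12.2 kcal/mol at ωB97M-V/def2-TZVP//B3LYP-D3(BJ)/def2-SVP in the gas phase, in free energy (low modes after Grimme, 1 M), above the reactant at its lowest located minimum.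

B: Where does the path end?

A: The ring closure has a reaction energy of -45.7 kcal/mol at B3LYP-D3(BJ)/def2-SVP in the gas phase, in electronic energy, between the minima at the two ends of the path. The step shows a reaction energy of -57.2 kcal/mol at ωB97M-V/def2-TZVP//B3LYP-D3(BJ)/def2-SVP in the gas phase, in electronic energy, between the minima at the two ends of the path.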